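`CC(=O)c1ccc(/[N:5]=[CH:3]/[C:7](C(F)(F)F)=[N+:8]=[N-:4])cc1`

A: The imine nitrogen N5 carries the para-acetylphenyl ring and is double-bonded to C3, which carries one hydrogen. C7 holds the trifluoromethyl group and the diazo unit, with N8 attached to C7 and N4 at the far end.

B: Show me the whole change.

A: `CC(=O)c1ccc(/[N:5]=[CH:3]/[C:7](C(F)(F)F)=[N+:8]=[N-:4])cc1>>CC(=O)c1ccc(-[n:5]2[cH:3][c:7](C(F)(F)F)[n:8][n:4]2)cc1`

B: And what is this step?

A: The step drawn here, read from left to right, is a ring closure of an alpha-diazoimine to a 1,2,3-triazole.

B: Which bond is new?

A: The new bond is N5-N4. The product as drawn has a five-membered ring.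

B: What would one expect from these structures?

A: The forecaster reasoned that the lone pair on N5 should swing in on N4 at low cost. It expected the trifluoromethyl group to stabilise the diazo fragment and delay the closure. It also expected the acetyl group to weaken the lone pair on N5, and both effects should push the barrier up.

B: And the overall energy change?

A: The forecaster expected the loss of the diazo group and the gain of the new ring to make the reaction energy strongly negative. It thought the trifluoromethyl group and the electron-poor aryl ring should trim that gain.

B: Then let us have the energies.

A: For all that comes now, unless something else is named, barriers are counted from the minimum at the reactant end of the path and given in electronic energy, in the gas phase, at ωB97M-V/def2-TZVP//B3LYP-D3(BJ)/def2-SVP.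

B: How high is the closure?

A: The calculation gives an 8.5 kcal/mol barrier above the minimum at the reactant end of the path, in electronic energy at ωB97M-V/def2-TZVP//B3LYP-D3(BJ)/def2-SVP in the gas phase.

B: The blind forecast of 14.0 kcal/mol for the barrier in electronic energy above the minimum at the reactant end of the path at ωB97M-V/def2-TZVP//B3LYP-D3(BJ)/def2-SVP in the gas phase was 5.5 kcal/mol too high.

A: Now the other kinds of energy. Zero-point energy is the vibrational energy that a molecule keeps even in its lowest state.

B: With that term included, the step has an 8.3 kcal/mol barrier above the minimum at the reactant end of the path, in electronic energy with zero-point energy at ωB97M-V/def2-TZVP//B3LYP-D3(BJ)/def2-SVP in the gas phase. What about enthalpy?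

A: The closure shows a 7.7 kcal/mol barrier above the minimum at the reactant end of the path, in enthalpy at ωB97M-V/def2-TZVP//B3LYP-D3(BJ)/def2-SVP in the gas phase.

B: What comes next?

A: The harmonic treatment yields a 9.0 kcal/mol barrier above the minimum at the reactant end of the path, in free energy (harmonic, 1 atm) at ωB97M-V/def2-TZVP//B3LYP-D3(BJ)/def2-SVP in the gas phase.

B: And with the low modes treated separately?

A: That route yields an 8.9 kcal/mol barrier above the minimum at the reactant end of the path, in free energy (low modes after Grimme, 1 atm) at ωB97M-V/def2-TZVP//B3LYP-D3(BJ)/def2-SVP in the gas phase.

B: What does the standard state do?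

A: The harmonic route shows a 9.0 kcal/mol barrier above the minimum at the reactant end of the path, in free energy (harmonic, 1 M) at ωB97M-V/def2-TZVP//B3LYP-D3(BJ)/def2-SVP in the gas phase. The low-mode route shows an 8.9 kcal/mol barrier above the minimum at the reactant end of the path, in free energy (low modes after Grimme, 1 M) at ωB97M-V/def2-TZVP//B3LYP-D3(BJ)/def2-SVP in the gas phase.

B: Where does the step lead?

A: The geometry level records a reaction energy that comes to -19.2 kcal/mol between the minima at the two ends of the path, in electronic energy at B3LYP-D3(BJ)/def2-SVP in the gas phase.

B: The path also has a reaction energy that comes to -23.6 kcal/mol between the minima at the two ends of the path, in electronic energy at ωB97M-V/def2-TZVP//B3LYP-D3(BJ)/def2-SVP in the gas phase.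

A: The blind forecast of -30.0 kcal/mol for the reaction energy in electronic energy between the minima at the two ends of the path at ωB97M-V/def2-TZVP//B3LYP-D3(BJ)/def2-SVP in the gas phase was 6.4 kcal/mol too low.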